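`[H]/N=[C:3](/C)[C:7](=C)/[N:2]=C(\C)O`

A: Two bonds are at stake: C3-N2 forms and C7-C3 breaks. The whole step is `[H]/N=[C:3](/C)[C:7](=C)/[N:2]=C(\C)O>>[H]/N=[C:3](C)\[N+:2](=C(\C)O)[C-:7]=C`.

B: Read me the reactant as drawn.

A: In `[H]/N=[C:3](/C)[C:7](=C)/[N:2]=C(\C)O`, C7 carries three things: a terminal methylene group through a double bond, the imine carbon C3, and the nitrogen N2. C3 bears a methyl group and is doubly bonded to a nitrogen that holds a hydrogen. N2 is doubly bonded to a carbon with a methyl and a hydroxyl group.

B: So C3 and N2 are both neighbours of C7, and the imine carbon moves from one to the other?

A: Yes, the group on C3 shifts from carbon to the adjacent nitrogen. In `[H]/N=[C:3](C)\[N+:2](=C(\C)O)[C-:7]=C`, N2 has three partners and is drawn with a positive formal charge. C7 keeps its methylene double bond and N2, and it is drawn with a negative formal charge.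

B: And the shape at the top of the path?

A: At the saddle point the reacting atoms C3, C7 and N2 form a ring of three atoms.

B: Where do the geometries come from?

A: The saddle point and the minima on both sides were optimised at B3LYP-D3(BJ)/def2-SVP in the gas phase. Every other level is a single point on those structures.

B: Then my questions are these. How high is the barrier at the geometry's own level? What do the two other levels give on the same structures? How high does the product end lie? Which way does each change of level move the barrier?

A: A convention comes ahead of any energy: what follows is electronic energy at B3LYP-D3(BJ)/def2-SVP in the gas phase wherever nothing else is named, with each barrier counted from the minimum at the reactant end of the path.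

B: Good. The barriers, then, one level after another.

A: For the climb to the saddle point, keeping the structures of the saddle point and of the minima on both sides as B3LYP-D3(BJ)/def2-SVP gave them, the barrier in electronic energy above the minimum at the reactant end of the path in the gas phase is 79.5 kcal/mol at B3LYP-D3(BJ)/def2-SVP, 81.5 kcal/mol at M06-2X/def2-TZVP and 83.7 kcal/mol at ωB97M-V/def2-TZVP.

B: Now the product end of the path.

A: At the geometry's own level the calculation gives a reaction energy in electronic energy between the minima at the two ends of the path at B3LYP-D3(BJ)/def2-SVP in the gas phase that comes to 56.8 kcal/mol. Next, the calculation gives a reaction energy in electronic energy between the minima at the two ends of the path at M06-2X/def2-TZVP//B3LYP-D3(BJ)/def2-SVP in the gas phase that comes to 58.5 kcal/mol. For the third level it gives a reaction energy in electronic energy between the minima at the two ends of the path at ωB97M-V/def2-TZVP//B3LYP-D3(BJ)/def2-SVP in the gas phase that comes to 59.2 kcal/mol.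

B: That leaves the shifts of the barrier against the geometry's own level, in the same order.

A: According to the calculation, in electronic energy in the gas phase, the change from B3LYP-D3(BJ)/def2-SVP to M06-2X/def2-TZVP//B3LYP-D3(BJ)/def2-SVP raises the barrier, counted from the minimum at the reactant end of the path, by 2.0 kcal/mol.

B: And the remaining level?

A: There the calculation says that, in electronic energy in the gas phase, the change from B3LYP-D3(BJ)/def2-SVP to ωB97M-V/def2-TZVP//B3LYP-D3(BJ)/def2-SVP raises the barrier, counted from the minimum at the reactant end of the path, by 4.2 kcal/mol.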